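Student: How high is the barrier when ethane adds across this little heterodiene, and what does the saddle point look like?

Let me begin with what a forecaster could see and what was hidden. Somebody was shown only the drawn structures, the list of changing bonds and the kind of calculation, and was asked to commit to values with no computed number in view. The reactants are `C[CH3:1]` and `C[C:7]([N:2]=[C:8]=N)=[CH2:3]`, and the product is a single molecule, `[H]/N=[C:8](/[N:2]=[C:7](C)[CH3:3])[CH2:1]C`. Reading the drawings side by side, C1-H1 breaks in ethane. C3-H1 forms at the methylene end of the other reactant. C1-C8 forms at the carbon that sits between the two nitrogen atoms. The chain from C3 by C7 and N2 to C8 lies between these two new bonds. The reacting atoms form a ring of six atoms at the transition state.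

Now the reasoning from the structures alone. The forecaster reasoned that ethane would bring nothing to help, since its carbon-hydrogen bond was thought to be strong, apolar and unactivated. It reasoned that stretching this bond with no stabilisation at C1 should be what decides the barrier, so a high activation energy was expected. The forecaster thought that a hydrogen handed from carbon to carbon would want a nearly linear arrangement, which it judged awkward inside a six-membered ring. On the other reactant, the forecaster argued that the methyl group on C7 should support the delivery of H1 to C3, and that the outer nitrogen should keep C8 receptive to C1. The forecaster assumed that bonds of different strength would change at once, so it expected a compact geometry with a transition state of central position. It guessed one length for the forming carbon-carbon bond and one for the forming carbon-hydrogen bond.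

The RGD1 data set reports no path followed from this saddle point at a DFT level; it assigned the saddle point to this reaction with a trained classifier. The saddle point and the energies are the set's: electronic energies at B3LYP-D3/TZVP in the gas phase, each side as the set optimised it, each molecule on its own. Ours, at B3LYP-D3(BJ)/def2-SVP on the set's geometries, are the bond orders (Wiberg, IAO basis) and the IAO charges.

Take the geometry of the ring to begin with, and in it the hydrogen that changes hands. The optimised saddle point has C3-H1 at 1.31 Å at the transition state. The forecast of 1.45 Å for C3-H1 was 0.14 Å too long, which counts as a hit. On its other side the same hydrogen has C1-H1 at 1.51 Å.

The carbon-carbon contact is the next thing to ask about. Here the calculation finds C1-C8 at 2.36 Å. On that distance, the forecast of 2.15 Å for C1-C8 was 0.21 Å too short.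

Lengths of different kinds of bond are awkward to set against one another, and bond orders put them on one scale. For the two bonds to the hydrogen the analysis gives a bond order of 0.54 for C3-H1 and a bond order of 0.37 for C1-H1. For the two new bonds, the bond order of C3-H1 at the transition state, 0.54, is larger than that of C1-C8, 0.32. The chain between them has a bond order of 1.30 for C3-C7 at the transition state, a bond order of 1.40 for C7-N2 and a bond order of 1.53 for C8-N2.

How far has each bond come, as a share of its whole change between reactant and product? C3-H1 has made 57% of its change in bond order, and C1-H1 has made 62% of its change in bond order. For the carbon-carbon bond, C1-C8 has made 33% of its change in bond order. C3-H1 is further along than C1-C8 at the transition state, and at the transition state, C1-H1 is further along than C1-C8. Over the set, the three forming and breaking bonds have made 51% of their change in bond order on average at the transition state. That brings us to where the saddle point stands between the two sides: the blind forecast that the transition state would be central holds: the transition state is central.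

Last come the energies, which is what you asked about at the beginning. The product side is described by a -17.8 kcal/mol reaction energy. For the way back the data set has a reverse barrier of 74.1 kcal/mol above the product. In the forward direction the climb is a barrier above the separate reactants that comes to 56.2 kcal/mol. The blind forecast of 55.0 kcal/mol for the barrier was 1.2 kcal/mol too low, which counts as a hit.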